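`C[CH2:1]C.[H]/N=[CH:7]/[O:9]C`

The ring in which the bonds change has four atoms, C1, H1, O9 and C7, and the reaction as drawn is `C[CH2:1]C.[H]/N=[CH:7]/[O:9]C>>C[OH:9].[H]/N=[CH:7]/[CH:1](C)C`.

Follow the ring round. C1 is the middle carbon of `C[CH2:1]C`, with two methyl groups on it, and H1 is one of its two hydrogens. C7 is the carbon of `[H]/N=[CH:7]/[O:9]C` that carries a double bond to nitrogen, a hydrogen and O9, and O9 carries a methyl group. C1-H1 breaks and C7-O9 breaks. C1-C7 forms and O9-H1 forms. On the product side the former H1 stands on O9 in `CO`, and C1 with its two methyl groups stands on C7 in `[H]/N=C/C(C)C`. Each atom of the ring trades one neighbour for another. What stays open is how the four bonds stand along the path, how high the barrier is and where the transition state lies.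

Two conventions stand behind all that comes. Barriers are counted from the complex of the two partners; unless something else is named they are given in electronic energy, in the gas phase, at B3LYP-D3(BJ)/def2-SVP. The bond orders are of Wiberg's kind, in the IAO basis and the charges are IAO charges.

Where do C1, H1, O9 and C7 stand on the climb? 25% into the stretch of the path in which the bonds change, the electronic energy at B3LYP-D3(BJ)/def2-SVP in the gas phase stands at 59.4 kcal/mol above the complex of the two partners; C1-C7 is 2.23 Å long (bond order 0.09), O9-H1 is 1.57 Å long (0.07), C1-H1 is 1.07 Å long (0.76), C7-O9 is 1.57 Å long (0.83).

How high is the climb through the ring of C1, H1, O9 and C7? In the calculation, the climb comes out as a barrier in electronic energy above the complex of the two partners at B3LYP-D3(BJ)/def2-SVP in the gas phase that comes to 90.2 kcal/mol. Beside it stands a barrier in electronic energy above the complex of the two partners at ωB97M-V/def2-TZVP//B3LYP-D3(BJ)/def2-SVP in the gas phase that comes to 93.3 kcal/mol.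

Where on the path does the saddle point lie? The transition state comes at 43% of the stretch of the path in which the bonds change.

How far have C1-C7, O9-H1, C1-H1 and C7-O9 changed at that saddle point? The four forming and breaking bonds have made 53% of their change in bond order at the transition state, on average: by that measure (under 40% early, over 60% late) it is central; where it lies on the way, in per cent of the stretch, is another measure. The path has a single stage.

How do C1-C7, O9-H1, C1-H1 and C7-O9 stand at the close of the stretch in which they change? 100% into the stretch of the path in which the bonds change, the electronic energy at B3LYP-D3(BJ)/def2-SVP in the gas phase stands at 29.9 kcal/mol above the complex of the two partners; C1-C7 is 1.59 Å long (bond order 0.96), O9-H1 is 0.96 Å long (0.85), C1-H1 is 2.25 Å long (0.01), C7-O9 is 2.07 Å long (0.14).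

At 100% of that stretch the path is not yet at its end: the energy there lies 20.9 kcal/mol above the minimum at the product end of the path. The calculation gives a reaction energy of 9.0 kcal/mol in electronic energy between the minima at the two ends of the path at B3LYP-D3(BJ)/def2-SVP in the gas phase.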